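What would you think on seeing these two structures side by side? The forecaster thought that the two sides are the same kind of molecule. It reasoned that the transition state should therefore sit symmetrically between them, neither toward one side nor toward the other.

Let us read the structures ourselves. The reactant is `[H]/N=[C:5](\[CH:3]=[C:9]=[NH:6])[CH2:2]C` and the product is `[H]/[N:6]=[C:9](/[CH:3]=[C:5]=N)[CH2:2]C`. In the reactant the methylene carbon C2 of the ethyl group is bonded to C5. In the product C2 is bonded to C9. Which bonds change as drawn? C2-C5 breaks and C2-C9 forms. C3 stands between C5 and C9 on both sides, so the reacting atoms C2, C5, C3 and C9 close a ring of four atoms at the transition state.

How did the forecaster go on from there? The forecaster pictured the migrating carbon bridging the two termini, and it thought that this carbon would be partially bonded to both. The forecaster argued that a saturated carbon could not bond well to both ends at once. It reasoned that much of the old bond should be lost before the new one gains strength, so that the barrier would be costly. The forecaster thought that the nitrogen atoms on the two termini and the cumulated unit would take something off that cost. On the geometry, it expected both partial bonds to be stretched beyond a normal single bond, and it expected them to be close to equal in length.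

Now to the saddle point itself. The calculation gives lengths of 2.10 Å for C2-C9 and 2.08 Å for C2-C5 at the transition state. Set side by side, C2-C9 at the transition state, 2.10 Å, and C2-C5, 2.08 Å, are about the same. What do bond orders add? A word on their meaning comes before them: the bond orders are of Wiberg's kind, in the IAO basis and the charges are IAO charges, at B3LYP-D3(BJ)/def2-SVP on the data set's geometries. The calculation gives a bond order of 0.39 for C2-C9 at the transition state and a bond order of 0.40 for C2-C5. In the three-carbon backbone it gives a bond order of 1.36 for C5-C3 and a bond order of 1.33 for C3-C9. On the shares of change: on average the two forming and breaking bonds stand at 50% of their change in bond order. The charges at the same geometry show C2 with a charge of -0.36 e, flanked by C5 with a charge of 0.27 e and C9 with a charge of 0.27 e.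

How high is the climb? You need the convention before any energy: unless something else is named, an energy here is an electronic energy at B3LYP-D3/TZVP in the gas phase, and a barrier is counted from the reactant as the data set optimised it on its own. The RGD1 data set reports no path followed from this saddle point at a DFT level; it assigned the saddle point to this reaction with a trained classifier; the energies, at B3LYP-D3/TZVP, are the set's own, and the bond orders and charges are ours, at B3LYP-D3(BJ)/def2-SVP on the set's geometries. The calculation gives a barrier in electronic energy at B3LYP-D3/TZVP in the gas phase (above the reactant as the data set optimised it on its own) that comes to 71.8 kcal/mol. Between the two sides it gives a reaction energy in electronic energy at B3LYP-D3/TZVP in the gas phase (between the molecules of the two sides, each as the data set optimised it on its own) that comes to 0.0 kcal/mol. For the way back it gives a 71.8 kcal/mol reverse barrier in electronic energy at B3LYP-D3/TZVP in the gas phase (above the product as the data set optimised it on its own).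

Now take the items one at a time with me. On the forming bond: the blind forecast of 2.12 Å for C2-C9 at the transition state came out 0.02 Å too long, which counts as a hit. On the breaking bond: the forecast of 2.12 Å for C2-C5 came out 0.04 Å too long, which counts as a hit. On the place of the transition state: the blind forecast that the transition state would be central holds: the saddle point is central. On the height of the barrier: the blind forecast of 48.0 kcal/mol for the barrier in electronic energy at B3LYP-D3/TZVP in the gas phase (above the reactant as the data set optimised it on its own) came out 23.8 kcal/mol too low.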